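`COc1ccccc1C[S:9]C.[CH3:6][Br:2]`

The question: what height does "the barrier" of the step below have, and which choices in a calculation does that height depend on?

S9 carries a methyl group on one side and a methylene group on the other. That methylene group stands on a benzene ring, and the neighbouring ring carbon bears a methoxy group. C6 is a methyl carbon whose one heavy neighbour is Br2. The reaction as drawn is `COc1ccccc1C[S:9]C.[CH3:6][Br:2]>>COc1ccccc1C[S@@+:9](C)[CH3:6].[Br-:2]`. The step drawn here, read from left to right, is a bimolecular alkylation of a sulfide by an alkyl halide to a sulfonium salt. The S9-C6 bond forms and the C6-Br2 bond breaks. S9 bears a positive formal charge in the product, and Br2 stands alone as a bromide anion.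

How high is the saddle point between these two ends? Does that figure move with the kind of energy, and does it move with the level of theory?

Unless something else is named, an energy here is an electronic energy at ωB97M-V/def2-TZVP on geometries from B3LYP-D3(BJ)/ma-def2-SVP (with p functions on hydrogen) in a conductor-like polarizable continuum model of acetonitrile, and a barrier is counted from the separated molecules; the geometries were optimised in that medium too. On that footing the step has a 14.9 kcal/mol barrier in electronic energy above the separated molecules at ωB97M-V/def2-TZVP//B3LYP-D3(BJ)/ma-def2-SVP (with p functions on hydrogen) in a conductor-like polarizable continuum model of acetonitrile.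

Now the kinds of energy, one at a time. Next comes a 15.4 kcal/mol barrier in electronic energy with zero-point energy above the separated molecules at ωB97M-V/def2-TZVP//B3LYP-D3(BJ)/ma-def2-SVP (with p functions on hydrogen) in a conductor-like polarizable continuum model of acetonitrile. The step then shows a 15.5 kcal/mol barrier in enthalpy above the separated molecules at ωB97M-V/def2-TZVP//B3LYP-D3(BJ)/ma-def2-SVP (with p functions on hydrogen) in a conductor-like polarizable continuum model of acetonitrile.

The free energy of activation is the free energy of the saddle point minus that of the reactants in their chosen standard state, at a given temperature. The calculation arrives at a 25.6 kcal/mol barrier in free energy (harmonic, 1 atm) above the separated molecules at ωB97M-V/def2-TZVP//B3LYP-D3(BJ)/ma-def2-SVP (with p functions on hydrogen) in a conductor-like polarizable continuum model of acetonitrile. A separate treatment of the low modes yields a 26.7 kcal/mol barrier in free energy (low modes after Grimme, 1 atm) above the separated molecules at ωB97M-V/def2-TZVP//B3LYP-D3(BJ)/ma-def2-SVP (with p functions on hydrogen) in a conductor-like polarizable continuum model of acetonitrile. With harmonic modes again, the other standard state brings a 23.7 kcal/mol barrier in free energy (harmonic, 1 M) above the separated molecules at ωB97M-V/def2-TZVP//B3LYP-D3(BJ)/ma-def2-SVP (with p functions on hydrogen) in a conductor-like polarizable continuum model of acetonitrile. Combining that standard state with the low-mode treatment gives a 24.8 kcal/mol barrier in free energy (low modes after Grimme, 1 M) above the separated molecules at ωB97M-V/def2-TZVP//B3LYP-D3(BJ)/ma-def2-SVP (with p functions on hydrogen) in a conductor-like polarizable continuum model of acetonitrile.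

What remains is the level of theory. With the saddle point and the minima on both sides kept as optimised at B3LYP-D3(BJ)/ma-def2-SVP (with p functions on hydrogen), the barrier in electronic energy above the separated molecules in a conductor-like polarizable continuum model of acetonitrile comes to 8.5 kcal/mol at B3LYP-D3(BJ)/ma-def2-SVP (with p functions on hydrogen), 8.6 kcal/mol at B3LYP-D3(BJ)/def2-TZVP, 11.5 kcal/mol at PBE0-D3(BJ)/def2-TZVP, 15.2 kcal/mol at ωB97X-D/def2-TZVP and 14.9 kcal/mol at ωB97M-V/def2-TZVP.

Where does the step lead? The path has a -10.4 kcal/mol reaction energy in electronic energy between the minima at the two ends of the path at ωB97M-V/def2-TZVP//B3LYP-D3(BJ)/ma-def2-SVP (with p functions on hydrogen) in a conductor-like polarizable continuum model of acetonitrile. It also has a -9.6 kcal/mol reaction energy in electronic energy between the minima at the two ends of the path at B3LYP-D3(BJ)/ma-def2-SVP (with p functions on hydrogen) in a conductor-like polarizable continuum model of acetonitrile.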